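`COC(=O)[c:5]1[n:7][n:11][cH:6][n:8][n:10]1.[CH:2]#[CH:9]`

C5-C2 and C6-C9 are the two bonds to be made in `COC(=O)[c:5]1[n:7][n:11][cH:6][n:8][n:10]1.[CH:2]#[CH:9]>>COC(=O)[C@@:5]12[N:7]=[N:11][C@@H:6]([N:8]=[N:10]1)[CH:9]=[CH:2]2`. As drawn, from left to right, this step is a Diels-Alder reaction of an azine with an alkyne. On the left stands `COC(=O)[c:5]1[n:7][n:11][cH:6][n:8][n:10]1`, a six-membered ring of the atoms C5, N7, N11, C6, N8 and N10, in which C5 and C6 lie opposite each other. C5 carries the methyl ester group through its carbonyl carbon, and C6 carries a hydrogen. Its partner `[CH:2]#[CH:9]` is ethyne, with the triple bond C2-C9 and one hydrogen on each of C2 and C9. On the right stands the single product `COC(=O)[C@:5]12[CH:2]=[CH:9][C@H:6]([N:8]=[N:10]1)[N:11]=[N:7]2`. The new bond C5-C2 joins one alkyne carbon to the ester-bearing ring carbon, and the new bond C6-C9 joins the other alkyne carbon to the hydrogen-bearing ring carbon. No connection between atoms is gone. C5 and C6 are now the bridgeheads of a bicyclic skeleton with three two-atom bridges. N7-N11 rises to a double bond, and N10-N8 rises to a double bond. C2-C9 is a double bond on the product side. C5-N7, C5-N10, N11-C6 and N8-C6 are each drawn as a single bond there. C5 has four neighbours in the product: the ester carbon, N7, N10 and C2. Both levels are run on one set of geometries, from B3LYP-D3(BJ)/def2-SVP; reaction energies are differences between the separate, relaxed molecules of the two sides; the energies are electronic, in the gas phase. This step's reaction energy is -39.9 kcal/mol at B3LYP/def2-SVP and -46.4 kcal/mol at B3LYP-D3(BJ)/def2-SVP: a shift of -6.5 kcal/mol. Within the class, over 182 counted steps, the median shift is -8.8 kcal/mol, with eight of ten between -11.0 kcal/mol and -6.9 kcal/mol; this step is among those counted and lies over that span. As to a further step of the class, its reaction energy at B3LYP/def2-SVP less 8.8 kcal/mol stands for the one at B3LYP-D3(BJ)/def2-SVP, give or take 2.2 kcal/mol (how far that span reaches from its median); the margin is on the shift between the two levels alone, not on how accurate either level is. On this step: -39.9 kcal/mol less 8.8 kcal/mol gives -48.7 kcal/mol; the value computed at B3LYP-D3(BJ)/def2-SVP is -46.4 kcal/mol; the two values lie 2.3 kcal/mol apart, outside the margin; without the median shift the two values lie 6.5 kcal/mol apart.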